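In the reactant `O=C(C(F)(F)F)[C:2]1=[CH:1][CH:10]=[CH:6][CH2:5][S:3](=O)(=O)[CH2:7]1`, S3 is a sulfone sulfur with two oxygens, and its two remaining bonds run to the methylene carbons C5 and C7. C7 is attached to C2, the ring carbon that bears the trifluoroacetyl group, and C5 is attached to C6. C1, C10 and C6 each carry one hydrogen, and C2 carries none. The seven-membered ring holds two carbon-carbon double bonds as drawn, C1-C2 and C6-C10, linked through the single bond C10-C1. C5 and C7 therefore stand at the two ends of the unsaturated four-carbon stretch C2, C1, C10, C6. The step as drawn is `O=C(C(F)(F)F)[C:2]1=[CH:1][CH:10]=[CH:6][CH2:5][S:3](=O)(=O)[CH2:7]1>>O=C(C(F)(F)F)[C:2](/[CH:1]=[CH:10]\[CH:6]=[CH2:5])=[CH2:7].O=[S:3]=O`. As drawn, from left to right, this step is a cheletropic loss of sulfur dioxide from a 2,7-dihydrothiepine 1,1-dioxide to a hexa-1,3,5-triene whose middle double bond is cis along the chain. Two bonds break, C5-S3 and C7-S3, and S3 departs with its two oxygens as `O=S=O`. C1-C2 drops to a single bond, and C6-C10 drops to a single bond. C5-C6 rises to a double bond, C10-C1 rises to a double bond, and C2-C7 rises to a double bond. The ring is gone: the product `[CH2:5]=[CH:6]/[CH:10]=[CH:1]\[C:2](=[CH2:7])C(=O)C(F)(F)F` is an open chain of six carbons, running from C5 to C7, with both of these carbons now terminal methylene ends, and C2 bears the trifluoroacetyl group on its new double bond to C7. Electronic energies in the gas phase, barriers from the reactant at its lowest located minimum; both levels on geometries from B3LYP-D3(BJ)/def2-SVP. This step's barrier reads 35.7 kcal/mol at M06-2X/def2-TZVP and 38.1 kcal/mol at ωB97M-V/def2-TZVP, a move by +2.4 kcal/mol. Eight of ten of the 109 steps of its class computed alike show a move between +2.5 kcal/mol and +3.0 kcal/mol, with a median of +2.7 kcal/mol: this step lies under the lower end of that span. What to allow for on a next step of this class computed alike: 0.3 kcal/mol around the barrier at M06-2X/def2-TZVP with the class's median added, as in eight of ten or more of these steps. With nothing added this step's barriers at M06-2X/def2-TZVP and at ωB97M-V/def2-TZVP lie 2.4 kcal/mol apart; adding the median gives 38.4 kcal/mol and leaves 0.3 kcal/mol: within the allowance; the allowance is the greater distance from the median to an end of the span, so a step past the end nearer the median may still lie within it. This step belongs to the 109 steps counted.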